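Student: What happens between this sulfoxide and this peracid, and what do I make of the barrier of the step?

Tutor: Start with the groups at the reacting atoms. In the sulfoxide `O=[S:7](c1ncco1)c1ncco1`, sulfur S7 bears one oxygen by a double bond and two identical five-membered rings, each with one ring nitrogen and one ring oxygen. Each ring is joined to S7 through the carbon that stands between those two ring atoms. In the peracid `C[C:5](=[O:6])[O:8][OH:1]`, carbon C5 bears a methyl group, the double-bonded oxygen O6 and the single-bonded oxygen O8. O8 is joined to O1, and O1 carries the hydrogen H1. The whole step as drawn is `O=[S:7](c1ncco1)c1ncco1.C[C:5](=[O:6])[O:8][OH:1]>>O=[S:7](c1ncco1)(c1ncco1)=[O:1].C[C:5]([OH:6])=[O:8]`. The step drawn here, read from left to right, is an oxidation of a sulfoxide to a sulfone by a peracid. The barrier is computed for the neutral sulfoxide and the neutral peracid in the gas phase, so it gives no rate, and this step alone does not show how a sulfoxide compares with its sulfide.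

Now take the bonds that change. O1 is the oxygen that changes partners: in the peracid it has single bonds to O8 and to H1, and in the product it stands on sulfur. S7-O1 forms. O1-O8 breaks, and so does O1-H1. H1 finds a new partner in the carbonyl oxygen, as H1-O6 forms. At the carbon, C5-O6 drops to a single bond and C5-O8 rises to a double bond. What is new in the sulfone `O=[S:7](=[O:1])(c1ncco1)c1ncco1` is a second oxygen on S7, which now bears two double-bonded oxygens and its two rings. What is new in the carboxylic acid `C[C:5](=[O:8])[OH:6]` is that O8 is the double-bonded oxygen on C5, and O6 is the hydroxyl oxygen bearing the former H1.

One level throughout, B3LYP-D3(BJ)/def2-SVP, geometries and harmonic frequencies included; 298.15 K, ideal gases at 1 atm each; in this class two molecules meet at the saddle point; each barrier is taken from the separated molecules. A free energy of activation holds more than the electronic barrier: the changes in zero-point energy and thermal enthalpy, and the entropy change times minus the temperature. +11.0 kcal/mol: that is the correction of this step, whose barrier is 13.6 kcal/mol in electronic energy and 24.6 kcal/mol in free energy. +11.6 kcal/mol is the entropy term by itself: where two molecules moved and turned freely, one unit does so at the saddle point, and the rest has become vibration. The class is counted over 53 steps: their median correction is +11.0 kcal/mol, and four in five of them fall between +10.4 kcal/mol and +11.7 kcal/mol; the step told here lies inside that range. With only the electronic barrier of a further step in hand: add 11.0 kcal/mol, keep 0.7 kcal/mol as margin; at least four of five counted steps lay inside. For this step the sum is 24.6 kcal/mol, the computed barrier 24.6 kcal/mol: a gap of 0.0 kcal/mol, inside the margin.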